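Start with what the drawings show. In `C[CH:1]=[N+:7]=[N-:6]` the carbon end C1 carries a methyl group and a hydrogen, and in `C=[N+]=[N-]` it carries two hydrogens. The partner in both members is `[CH:2]#[C:4]CC#N`: C4 is the inner alkyne carbon and bears the cyanomethyl group, while C2 is the terminal alkyne carbon and bears a hydrogen. As drawn for the methyl member, the step is `C[CH:1]=[N+:7]=[N-:6].N#CC[C:4]#[CH:2]>>C[C@@H:1]1[N:7]=[N:6][CH:2]=[C:4]1CC#N`. C1-C4 and N6-C2 form, and the product has a ring of five atoms. The drawn double bond C1-N7 drops to a single bond, and C4-C2, triple as drawn, ends up double. N7 carries the formal positive charge and N6 the formal negative one; both are neutral in the product. The two products are `C[C@@H:1]1[N:7]=[N:6][CH:2]=[C:4]1CC#N` and `N#CC[C:4]1=[CH:2][N:6]=[N:7][CH2:1]1`, with C1 a stereocentre in the methyl product and a ring methylene in the hydrogen product. So the one change sits directly on an atom that gains a bond.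

The forecaster reasoned that a methyl on C1 would raise the occupied orbital of the dipole and narrow the frontier gap. That should slightly lower the barrier on electronic grounds. The forecaster argued that the same methyl would meet the cyanomethyl group on C4 in the forming ring, and that pyramidalizing C1 would carry a penalty too. The forecaster judged that this penalty would slightly outweigh the electronic gain. The forecaster concluded that the hydrogen member would have the lower barrier, and it guessed a figure for the gap.

Energies are given in electronic energy at ωB97M-V/def2-TZVP//B3LYP-D3(BJ)/def2-SVP in the gas phase and a barrier is counted from the separated molecules, unless something else is named. The blind forecast that the hydrogen member would have the lower barrier does not hold: the barrier in electronic energy above the separated molecules at ωB97M-V/def2-TZVP//B3LYP-D3(BJ)/def2-SVP in the gas phase for the methyl member, 12.0 kcal/mol, is lower than that for the hydrogen member, 14.8 kcal/mol. On the size of the gap, the blind forecast of 1.5 kcal/mol for the gap by which the hydrogen member would lie below the other, both barriers taken in electronic energy above the separated molecules at ωB97M-V/def2-TZVP//B3LYP-D3(BJ)/def2-SVP in the gas phase, came out 4.3 kcal/mol too large. Read from one member to the other, the barrier in electronic energy above the separated molecules at ωB97M-V/def2-TZVP//B3LYP-D3(BJ)/def2-SVP in the gas phase of the methyl member lies 2.8 kcal/mol below that of the hydrogen member.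

Now the two saddle points. By bond order is meant the Wiberg bond order in the IAO basis, at B3LYP-D3(BJ)/def2-SVP. How far has C1-C4 come in each member, how far has N6-C2, and how even are the two? For these four measures, the two members are about the same in the mean share of their change in bond order that the two forming bonds have made, the share of its change in bond order that C1-C4 has made, the share of its change in bond order that N6-C2 has made and the synchronicity, all at the transition state. As for the place on the path, the transition state is early in both members.

At the product end, the reaction energy in electronic energy between the separate, relaxed molecules of the two sides at ωB97M-V/def2-TZVP//B3LYP-D3(BJ)/def2-SVP in the gas phase for the methyl member, -60.3 kcal/mol, is lower than that for the hydrogen member, -57.9 kcal/mol. For the two barriers once more, the barrier in electronic energy above the separated molecules at B3LYP-D3(BJ)/def2-SVP in the gas phase for the hydrogen member, 11.5 kcal/mol, is higher than that for the methyl member, 8.9 kcal/mol.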